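Both reactions add the methyl-oxygen bond of an alkoxyamine to the double bond of propene, `C=CC`. In the hydroxyamino member the partner is `CONO`, and the labelled reaction is `C[CH:3]=[CH2:8].ON[O:2][CH3:1]>>C[CH:3]([CH2:8][O:2]NO)[CH3:1]`. In the amino member the partner is `[CH3:1][O:2]N`, giving `C[CH:3]([CH3:1])[CH2:8][O:2]N`. The drawn structures show what must change. C1-O2 breaks, C1-C3 forms at the internal alkene carbon, and O2-C8 forms at the terminal carbon. The four reacting atoms make a ring of four at the transition state. The varied group is the nitrogen substituent on O2. The nitrogen is bonded directly to an atom that takes part in two of the changing bonds, and the one difference, a hydroxyl group in place of a hydrogen on that nitrogen, sits one atom beyond.

From the structures alone the forecaster pictured the methyl group as carrying positive character at the saddle point, so that O2 would bear partial negative charge and would act as a leaving group. The forecaster reasoned that a hydroxyl group on nitrogen would draw electron density away from O2 through the nitrogen. It reasoned that this would weaken the bond to the methyl carbon in the reactant and would make the charge on O2 easier to tolerate. The loss in nucleophilic power toward C8 was expected to count for less than these two effects. The shift was expected to be damped because the effect would be passed on through an extra atom.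

For the energies, what follows is electronic energy at B3LYP-D3/TZVP in the gas phase wherever nothing else is named, with each barrier counted from the separate reactants, each as the data set optimised it on its own. The energies are the RGD1 data set's own, at B3LYP-D3/TZVP; the set assigned each saddle point to its reaction with a trained classifier and reports no path followed from any of them at a DFT level; bond orders and charges are ours, at B3LYP-D3(BJ)/def2-SVP on the data set's geometries. On the two barriers: the blind forecast that the hydroxyamino member would have the lower barrier does not hold: the barrier in electronic energy at B3LYP-D3/TZVP in the gas phase (above the separate reactants, each as the data set optimised it on its own) for the hydroxyamino member, 70.1 kcal/mol, is higher than that for the amino member, 67.2 kcal/mol. The calculation gives the difference directly: the barrier in electronic energy at B3LYP-D3/TZVP in the gas phase (above the separate reactants, each as the data set optimised it on its own) of the hydroxyamino member lies 2.9 kcal/mol above that of the amino member. On the size of the gap: the blind forecast of 2.0 kcal/mol for the gap by which the hydroxyamino member would lie below the other, both barriers taken in electronic energy at B3LYP-D3/TZVP in the gas phase (above the separate reactants, each as the data set optimised it on its own), came out 4.9 kcal/mol too large.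

The transition states can now be set side by side, and bond orders are Wiberg bond orders in the IAO basis, at B3LYP-D3(BJ)/def2-SVP on the data set's geometries. The varied group is attached to O2. The bond to ask about next is the breaking one: the share of its change in bond order that C1-O2 has made at the transition state of the amino member, 57%, and that at the transition state of the hydroxyamino member, 58%, are about the same. The other bond at O2 is the new one to the terminal carbon: the share of its change in bond order that O2-C8 has made at the transition state of the amino member, 44%, and the share of its change in bond order that C8-O2 has made at the transition state of the hydroxyamino member, 42%, are about the same. For the carbon-carbon bond, which does not involve O2, the share of its change in bond order that C1-C3 has made at the transition state of the amino member, 42%, and the share of its change in bond order that C3-C1 has made at the transition state of the hydroxyamino member, 42%, are about the same. Within the hydroxyamino member, C1-O2 is further along than C8-O2 at the transition state of the hydroxyamino member, and at the transition state of the hydroxyamino member, C3-C1 and C8-O2 are about equally far along. Within the amino member, O2-C8 and C1-C3 are about equally far along at the transition state of the amino member. On the evenness of the three changes, the synchronicity at the transition state of the amino member, 0.91, and that at the transition state of the hydroxyamino member, 0.88, are about the same. On the average, the mean share of their change in bond order that the three forming and breaking bonds have made at the transition state of the amino member, 48%, and that at the transition state of the hydroxyamino member, 47%, are about the same, and the transition state is central in both members. For the product side, the reaction energy in electronic energy at B3LYP-D3/TZVP in the gas phase (between the molecules of the two sides, each as the data set optimised it on its own) for the amino member, -24.8 kcal/mol, and that for the hydroxyamino member, -24.2 kcal/mol, are about the same.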